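`C[C@@H:9]1[CH:3]=[C:7](c2cccc(Cl)c2)[CH2:1][S:5]1(=O)=O`

The five-membered ring of the reactant holds S5, which bears two oxygens and is bonded to C9 and C1. C9 carries a methyl group and one hydrogen, and C1 is a methylene carbon. C3 and C7 are joined by the ring's double bond, and the chlorophenyl group sits on C7. The reaction as drawn is `C[C@@H:9]1[CH:3]=[C:7](c2cccc(Cl)c2)[CH2:1][S:5]1(=O)=O>>C/[CH:9]=[CH:3]\[C:7](c1cccc(Cl)c1)=[CH2:1].O=[S:5]=O`. The step drawn here, read from left to right, is a cheletropic loss of sulfur dioxide from a 3-sulfolene to a diene. C9-S5 and C1-S5 break, C3-C7 drops to a single bond, and C9-C3 and C7-C1 rise to double bonds.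

The forecaster reasoned that a disrotatory motion of C9 and C1 would carry no penalty from orbital symmetry. The forecaster thought that the methyl group would stabilise the developing radical or cationic character at C9. The chlorophenyl group on C7 should add conjugative stabilisation to the transition state. The forecaster inferred its barrier from these points and from what such extrusions should cost. The forecaster reasoned that two weak carbon-sulfur bonds would give way to a conjugated diene and a very stable small molecule. It expected a positive reaction energy on the electronic surface. The forecaster thought that the entropy gain would stay outside that quantity.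

Energies are given in electronic energy at ωB97M-V/def2-TZVP//B3LYP-D3(BJ)/def2-SVP in the gas phase, unless something else is named, and a barrier is counted from the reactant at its lowest located minimum. The calculation finds a barrier of 38.1 kcal/mol in electronic energy above the reactant at its lowest located minimum at ωB97M-V/def2-TZVP//B3LYP-D3(BJ)/def2-SVP in the gas phase. For this quantity, the blind forecast of 35.0 kcal/mol for the barrier in electronic energy above the reactant at its lowest located minimum at ωB97M-V/def2-TZVP//B3LYP-D3(BJ)/def2-SVP in the gas phase lies 3.1 kcal/mol under the calculated value.

One saddle point still carries several numbers. Next stands a barrier of 36.0 kcal/mol in electronic energy with zero-point energy above the reactant at its lowest located minimum at ωB97M-V/def2-TZVP//B3LYP-D3(BJ)/def2-SVP in the gas phase. The enthalpy of activation is the enthalpy difference between the saddle point and the reactant, which adds thermal terms to the zero-point energy. For that quantity the calculation has a barrier of 36.4 kcal/mol in enthalpy above the reactant at its lowest located minimum at ωB97M-V/def2-TZVP//B3LYP-D3(BJ)/def2-SVP in the gas phase. A harmonic treatment of the vibrations gives a barrier of 35.3 kcal/mol in free energy (harmonic, 1 atm) above the reactant at its lowest located minimum at ωB97M-V/def2-TZVP//B3LYP-D3(BJ)/def2-SVP in the gas phase. Another treatment of the low modes gives a barrier of 35.4 kcal/mol in free energy (low modes after Grimme, 1 atm) above the reactant at its lowest located minimum at ωB97M-V/def2-TZVP//B3LYP-D3(BJ)/def2-SVP in the gas phase. With the molar standard state the two come to a barrier of 35.3 kcal/mol in free energy (harmonic, 1 M) above the reactant at its lowest located minimum at ωB97M-V/def2-TZVP//B3LYP-D3(BJ)/def2-SVP in the gas phase and a barrier of 35.4 kcal/mol in free energy (low modes after Grimme, 1 M) above the reactant at its lowest located minimum at ωB97M-V/def2-TZVP//B3LYP-D3(BJ)/def2-SVP in the gas phase.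

The same structures can also be taken through other levels of theory. Keeping the structures of the saddle point and of the minima on both sides as B3LYP-D3(BJ)/def2-SVP gave them, the barrier in electronic energy above the reactant at its lowest located minimum in the gas phase is 23.7 kcal/mol at B3LYP-D3(BJ)/def2-SVP, 28.9 kcal/mol at B3LYP-D3(BJ)/def2-TZVP, 32.2 kcal/mol at M06-2X/6-311+G(d,p), 31.4 kcal/mol at PBE0-D3(BJ)/def2-SVP and 38.1 kcal/mol at ωB97M-V/def2-TZVP.

Two solvents follow. Going from the gas phase to a conductor-like polarizable continuum model of acetonitrile at B3LYP-D3(BJ)/def2-SVP, in electronic energy, raises the barrier, counted from the reactant at its lowest located minimum, by 1.6 kcal/mol. Going from the gas phase to a conductor-like polarizable continuum model of toluene at B3LYP-D3(BJ)/def2-SVP, in electronic energy, moves the barrier, counted from the reactant at its lowest located minimum, by 0.9 kcal/mol, which counts as about the same.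

What remains is where the step leads. The calculation has a reaction energy of 15.6 kcal/mol in electronic energy between the minima at the two ends of the path at ωB97M-V/def2-TZVP//B3LYP-D3(BJ)/def2-SVP in the gas phase. The final figure is a reaction energy of 20.3 kcal/mol in electronic energy between the separate, relaxed molecules of the two sides at ωB97M-V/def2-TZVP//B3LYP-D3(BJ)/def2-SVP in the gas phase. The blind forecast of 8.0 kcal/mol for the reaction energy in electronic energy between the separate, relaxed molecules of the two sides at ωB97M-V/def2-TZVP//B3LYP-D3(BJ)/def2-SVP in the gas phase lies 12.3 kcal/mol under the calculated value.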